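The bonds to make in `C[C:9]1=[CH:4][CH:5]=[CH:3]CC1.CC[C:6]#[C:7]C(C)=O>>CC[C:6]1=[C:7](C(C)=O)[C@H:3]2CC[C@:9]1(C)[CH:4]=[CH:5]2` are C9-C6 and C3-C7. I start by placing the groups. C9 carries the methyl group and sits at one end of the diene, and C3 sits at the other end. C6 carries the ethyl group and C7 carries the acetyl group. Then C9-C4 drops to a single bond, C5-C3 drops to a single bond, and C4-C5 rises to a double bond. C6-C7 is drawn triple on the left and double on the right. The six-membered ring of the diene stays, and C3 and C9 become bridgeheads, joined by three bridges of two carbons each. The step drawn here, read from left to right, is a Diels-Alder reaction with an alkyne as the dienophile. Turning an acyl group about its bond to the alkyne carbon can give more than one saddle point, and only one of them is given here, so its barrier is not shown to be the lowest; in a check of twelve reactions of ester and ketone alkynes (b3lyp-d3bj with def2-svp, three starts each, one group turned) two or three were found, the next about as high as the lowest on ten.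

At the saddle point the reacting atoms form a ring of six atoms. I fix the structures now. The saddle point and the minima on both sides were optimised at B3LYP-D3(BJ)/def2-SVP, and each other level I use is a single point on those geometries. What do I need to know? How high is the barrier at the geometry's own level? What is the reaction energy there? How far do those numbers differ at the other levels?

The setting, unless another is named: electronic energy, B3LYP-D3(BJ)/def2-SVP, the gas phase, with a barrier measured from the separated molecules. Starting there, the step has a barrier that comes to 13.9 kcal/mol in electronic energy above the separated molecules at B3LYP-D3(BJ)/def2-SVP in the gas phase. For the two sides I get a -50.1 kcal/mol reaction energy in electronic energy between the separate, relaxed molecules of the two sides at B3LYP-D3(BJ)/def2-SVP in the gas phase.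

Now I leave that level and take the single points one at a time. I begin with ωB97M-V/def2-TZVP. The saddle point now carries a barrier that comes to 20.5 kcal/mol in electronic energy above the separated molecules at ωB97M-V/def2-TZVP//B3LYP-D3(BJ)/def2-SVP in the gas phase. Between the two sides I note a -50.1 kcal/mol reaction energy in electronic energy between the separate, relaxed molecules of the two sides at ωB97M-V/def2-TZVP//B3LYP-D3(BJ)/def2-SVP in the gas phase. I put this beside the geometry's own level. Set against B3LYP-D3(BJ)/def2-SVP, ωB97M-V/def2-TZVP//B3LYP-D3(BJ)/def2-SVP raises the barrier, counted from the separated molecules, by 6.6 kcal/mol; both barriers are in electronic energy in the gas phase.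

One level remains: ωB97X-D/def2-TZVP. Here the step has a barrier that comes to 22.6 kcal/mol in electronic energy above the separated molecules at ωB97X-D/def2-TZVP//B3LYP-D3(BJ)/def2-SVP in the gas phase. The two sides stand at a -47.7 kcal/mol reaction energy in electronic energy between the separate, relaxed molecules of the two sides at ωB97X-D/def2-TZVP//B3LYP-D3(BJ)/def2-SVP in the gas phase. I make the same check once again. Set against B3LYP-D3(BJ)/def2-SVP, ωB97X-D/def2-TZVP//B3LYP-D3(BJ)/def2-SVP raises the barrier, counted from the separated molecules, by 8.7 kcal/mol; both barriers are in electronic energy in the gas phase.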